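A: Three bonds are drawn as made or broken in `C[C:8](=[O:3])[O:9][C@H:1](c1ccco1)[CH2:6]C=O>>C[C:8]([OH:3])=[O:9].O=C/[CH:6]=[CH:1]/c1ccco1`: H6-O3 forms, H6-C6 breaks and C1-O9 breaks. Alongside them, C6-C1 rises to a double bond, O9-C8 rises to a double bond and C8-O3 drops to a single bond.

B: So H6 leaves C6 for O3, the carbonyl oxygen of the ester group, while O9 parts from C1. What do you call the step?

A: As drawn, from left to right, this step is an ester pyrolysis (syn elimination of an acid from a carboxylic or carbonic ester).

B: What is the arrangement at the saddle point?

A: There the reacting atoms form a ring of six atoms: H6, O3, C8, O9, C1 and C6. The saddle point and the minima on both sides were optimised at B3LYP-D3(BJ)/def2-SVP in gas phase. Every other level here is a single point on those geometries.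

B: Then two questions stand open. How high is the barrier at each level, and how far does the number shift from one level to another? What of the reaction energy?

A: Take the geometry's own level. Unless something else is named, an energy here is an electronic energy at B3LYP-D3(BJ)/def2-SVP in the gas phase and a barrier is counted from the reactant at its lowest located minimum. The saddle point stands at a barrier of 31.5 kcal/mol above the reactant at its lowest located minimum, in electronic energy at B3LYP-D3(BJ)/def2-SVP in the gas phase. The step comes with an 8.2 kcal/mol reaction energy between the separate, relaxed molecules of the two sides, in electronic energy at B3LYP-D3(BJ)/def2-SVP in the gas phase.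

B: Now the basis sets, one after another. What does B3LYP-D3(BJ)/def2-TZVP give?

A: On those geometries the calculation arrives at a barrier of 31.0 kcal/mol above the reactant at its lowest located minimum, in electronic energy at B3LYP-D3(BJ)/def2-TZVP//B3LYP-D3(BJ)/def2-SVP in the gas phase. Beside it stands a 2.6 kcal/mol reaction energy between the separate, relaxed molecules of the two sides, in electronic energy at B3LYP-D3(BJ)/def2-TZVP//B3LYP-D3(BJ)/def2-SVP in the gas phase. From B3LYP-D3(BJ)/def2-SVP to B3LYP-D3(BJ)/def2-TZVP//B3LYP-D3(BJ)/def2-SVP the barrier, counted from the reactant at its lowest located minimum, moves by 0.5 kcal/mol: the two values count as about the same; both barriers are in electronic energy in the gas phase.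

B: And B3LYP-D3(BJ)/6-31G(d)?

A: That level places the saddle point at a barrier of 33.6 kcal/mol above the reactant at its lowest located minimum, in electronic energy at B3LYP-D3(BJ)/6-31G(d)//B3LYP-D3(BJ)/def2-SVP in the gas phase. Next to it comes a 10.7 kcal/mol reaction energy between the separate, relaxed molecules of the two sides, in electronic energy at B3LYP-D3(BJ)/6-31G(d)//B3LYP-D3(BJ)/def2-SVP in the gas phase. From B3LYP-D3(BJ)/def2-SVP to B3LYP-D3(BJ)/6-31G(d)//B3LYP-D3(BJ)/def2-SVP the barrier, counted from the reactant at its lowest located minimum, rises by 2.1 kcal/mol; both barriers are in electronic energy in the gas phase.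

B: What of B3LYP/6-31G(d)?

A: Here the saddle point stands at a barrier of 33.9 kcal/mol above the reactant at its lowest located minimum, in electronic energy at B3LYP/6-31G(d)//B3LYP-D3(BJ)/def2-SVP in the gas phase. The step comes with a 5.6 kcal/mol reaction energy between the separate, relaxed molecules of the two sides, in electronic energy at B3LYP/6-31G(d)//B3LYP-D3(BJ)/def2-SVP in the gas phase. From B3LYP-D3(BJ)/def2-SVP to B3LYP/6-31G(d)//B3LYP-D3(BJ)/def2-SVP the barrier, counted from the reactant at its lowest located minimum, rises by 2.4 kcal/mol; both barriers are in electronic energy in the gas phase.

B: One level remains: PBE0-D3(BJ)/def2-SVP. Which barrier comes out there?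

A: On the same geometries the calculation gives a barrier of 33.5 kcal/mol above the reactant at its lowest located minimum, in electronic energy at PBE0-D3(BJ)/def2-SVP//B3LYP-D3(BJ)/def2-SVP in the gas phase. Beside it stands an 11.5 kcal/mol reaction energy between the separate, relaxed molecules of the two sides, in electronic energy at PBE0-D3(BJ)/def2-SVP//B3LYP-D3(BJ)/def2-SVP in the gas phase. From B3LYP-D3(BJ)/def2-SVP to PBE0-D3(BJ)/def2-SVP//B3LYP-D3(BJ)/def2-SVP the barrier, counted from the reactant at its lowest located minimum, rises by 2.0 kcal/mol; both barriers are in electronic energy in the gas phase. Outside that comparison, ωB97M-V/def2-TZVP, which benchmarks usually find more accurate, gives this step a barrier of 38.8 kcal/mol and a reaction energy of +9.6 kcal/mol on the same geometries.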